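`C[C:9]([CH3:7])=[C:8](C)[C:4](C1CC1)=[O:6]>>C[C:9](=[CH2:7])/[C:8](C)=[C:4](/C1CC1)[OH:6]`

`C[C:9]([CH3:7])=[C:8](C)[C:4](C#N)=[O:6]>>C[C:9](=[CH2:7])/[C:8](C)=[C:4](/C#N)[OH:6]`

Read from left to right, both reactions drawn here are of one class: each is a [1,5] sigmatropic shift of hydrogen from a methyl group, cis to the carbonyl group, to the oxygen of an enone or enal, giving a dienol.

Both the cyclopropyl member and the cyano member start from an enone with the same carbon frame: C9 carries two methyl groups, one of them C7, and is double-bonded to C8, which carries a methyl group and the carbonyl carbon C4, whose oxygen is O6. In each, H7 leaves C7 for O6: the H7-O6 bond forms and the H7-C7 bond breaks. Along the chain between them, as drawn, C7-C9 rises to a double bond, C9-C8 drops to a single bond, C8-C4 rises to a double bond and C4-O6 drops to a single bond. The one group that differs stands on C4. In the cyclopropyl member it is a saturated ring of three carbons, joined through one ring carbon. In the cyano member it is a carbon triple-bonded to a nitrogen, joined through that carbon. C4 forms and breaks no bond as drawn, although two of the bonds just named end on it, and it stands next to O6, the atom that takes up H7. No bond inside either group changes. Each product is a dienol, its hydroxyl oxygen O6 sharing C4 with the cyclopropyl or the cyano group.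

The geometries come from B3LYP-D3(BJ)/def2-SVP for both kinds of energy, the harmonic frequencies from the same level; the level B3LYP-D3(BJ)/def2-SVP and the gas phase apply to every barrier here; both members' barriers are counted from the reactant at its lowest located minimum; at 1.0 kcal/mol or less a gap counts as too close to call; to get the zero-point-corrected energy, the harmonic vibrations' zero-point energy is added to the electronic energy.

The barriers in electronic energy are 26.5 kcal/mol for the cyclopropyl member and 25.3 kcal/mol for the cyano member; the cyano member's is the lower by 1.2 kcal/mol.

The cyclopropyl member's barrier stands at 23.6 kcal/mol and the cyano member's at 22.6 kcal/mol in the zero-point-corrected energy; the gap, 1.0 kcal/mol, is too close to call.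

With the change of the kind of energy the cyclopropyl member's barrier moves by -2.9 kcal/mol and the cyano member's by -2.7 kcal/mol; the cyano member's barrier less the cyclopropyl member's makes a gap of -1.2 kcal/mol before the change and of -1.0 kcal/mol after, a move of 0.2 kcal/mol.

For the 148 pairs counted in this class, which 120 reactions make up, by size, the median move is 2.6 kcal/mol for a barrier and 0.1 kcal/mol for a gap, and eight gaps of ten move by 0.1 kcal/mol or less; of the 54 pairs with a called gap in electronic energy the order is the same in the zero-point-corrected energy for 51, the other way round for none and too close to call for 3; the class's count takes in this pair too.

Turning to a further pair of the class, the gap in electronic energy stands for the gap in the zero-point-corrected energy, give or take 0.1 kcal/mol in eight cases of ten; a single barrier is another matter: its median move, 2.6 kcal/mol, is at least twice the gap's, 0.1 kcal/mol; how true the harmonic treatment is lies outside these numbers.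

Here the gap moves by 0.2 kcal/mol, which is beyond the allowance of 0.1 kcal/mol; the cyano member has the lower barrier in electronic energy; in the zero-point-corrected energy the two are too close to call.

How often such an estimate holds was counted on some computed cases of the class; for further cases it may hold less often.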